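The bonds at stake in `Fc1cc(F)cc([C:9]#[N+:8][CH-:7][C:4]2=[C:3]([CH3:2])CCC2)c1>>Fc1cc(F)cc(/[CH:9]=[N:8]/[CH:7]=[C:4]2/CCC[C:3]2=[CH2:2])c1` are H2-C2, which has to break, and H2-C9, which has to form. C2 is the methyl carbon on C3, and C3 is doubly bonded to C4 inside a five-membered carbocycle. C4 carries C7, the formally negative carbon; C7 is bonded to the formally positive N8, and N8 is triply bonded to C9, the carbon that holds the difluorophenyl ring. H2 has to leave C2 and arrive at C9, at the far end of the chain C2, C3, C4, C7, N8, C9. As drawn, C2-C3 rises to a double bond, C4-C7 rises to a double bond, C3-C4 drops to a single bond and N8-C9 drops to a double bond, and the formal charges are gone from the product. The step drawn here, read from left to right, is a [1,6] shift of hydrogen from a methyl group, cis to the dipole on the far carbon of the vinyl group, to the nitrile carbon of a C-vinyl nitrile ylide, giving a 2-azatriene.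

The saddle point and the minima on both sides of it were optimised at B3LYP-D3(BJ)/def2-SVP in gas phase; each other level named below is a single point on those geometries. How high does the barrier stand at each level? What reaction energy belongs to each? And how far does each single point lie from the number at the level of the geometry? The level is B3LYP-D3(BJ)/def2-SVP in the gas phase, the energies are given in electronic energy and a barrier is counted from the reactant at its lowest located minimum, unless something else is named. As computed for the passage of H2 from C2 to C9, the barrier in electronic energy above the reactant at its lowest located minimum in the gas phase, always with the saddle point and the minima on both sides as optimised at B3LYP-D3(BJ)/def2-SVP, comes to 14.1 kcal/mol at B3LYP-D3(BJ)/def2-SVP, 14.3 kcal/mol at B3LYP-D3(BJ)/6-31G(d), 15.7 kcal/mol at B3LYP-D3(BJ)/def2-TZVP, 16.6 kcal/mol at M06-2X/6-31G(d), 18.3 kcal/mol at M06-2X/def2-TZVP and 17.3 kcal/mol at ωB97M-V/def2-TZVP.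

Now the reaction energies, with the product `C=C1CCC/C1=C/N=C/c1cc(F)cc(F)c1` as the end point. The calculation arrives at a -22.6 kcal/mol reaction energy in electronic energy between the reactant and the product, each at its lowest located minimum at B3LYP-D3(BJ)/def2-SVP in the gas phase. Beside it stands a -23.7 kcal/mol reaction energy in electronic energy between the reactant and the product, each at its lowest located minimum at B3LYP-D3(BJ)/6-31G(d)//B3LYP-D3(BJ)/def2-SVP in the gas phase. Next comes a -22.7 kcal/mol reaction energy in electronic energy between the reactant and the product, each at its lowest located minimum at B3LYP-D3(BJ)/def2-TZVP//B3LYP-D3(BJ)/def2-SVP in the gas phase. The series continues with a -25.2 kcal/mol reaction energy in electronic energy between the reactant and the product, each at its lowest located minimum at M06-2X/6-31G(d)//B3LYP-D3(BJ)/def2-SVP in the gas phase. Then there is a -24.2 kcal/mol reaction energy in electronic energy between the reactant and the product, each at its lowest located minimum at M06-2X/def2-TZVP//B3LYP-D3(BJ)/def2-SVP in the gas phase. It closes with a -25.3 kcal/mol reaction energy in electronic energy between the reactant and the product, each at its lowest located minimum at ωB97M-V/def2-TZVP//B3LYP-D3(BJ)/def2-SVP in the gas phase.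

What separates each barrier from the one at the level of the geometry? Take the two single points that keep the name of that functional, one basis set after the other. Set against B3LYP-D3(BJ)/def2-SVP, B3LYP-D3(BJ)/6-31G(d)//B3LYP-D3(BJ)/def2-SVP moves the barrier, counted from the reactant at its lowest located minimum, by 0.2 kcal/mol: the two values count as about the same; both barriers are in electronic energy in the gas phase. Set against B3LYP-D3(BJ)/def2-SVP, B3LYP-D3(BJ)/def2-TZVP//B3LYP-D3(BJ)/def2-SVP raises the barrier, counted from the reactant at its lowest located minimum, by 1.6 kcal/mol; both barriers are in electronic energy in the gas phase. Then the second functional, again one basis set after the other. Set against B3LYP-D3(BJ)/def2-SVP, M06-2X/6-31G(d)//B3LYP-D3(BJ)/def2-SVP raises the barrier, counted from the reactant at its lowest located minimum, by 2.5 kcal/mol; both barriers are in electronic energy in the gas phase. Set against B3LYP-D3(BJ)/def2-SVP, M06-2X/def2-TZVP//B3LYP-D3(BJ)/def2-SVP raises the barrier, counted from the reactant at its lowest located minimum, by 4.2 kcal/mol; both barriers are in electronic energy in the gas phase. One level of the series remains. Set against B3LYP-D3(BJ)/def2-SVP, ωB97M-V/def2-TZVP//B3LYP-D3(BJ)/def2-SVP raises the barrier, counted from the reactant at its lowest located minimum, by 3.2 kcal/mol; both barriers are in electronic energy in the gas phase.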